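Two rings share one carbon in this drawing, and an imine group sits on the ring carbon next to it: `[H]/N=[C:4]1\[O:2][CH2:1][C@@:5]12CN2>>N=[C:4]=[C:5]1CN1.[O:2]=[CH2:1]`. In this step, as in every member of its class, a carbon-carbon bond breaks, a carbon-oxygen bond breaks, a carbon-carbon single bond becomes a double bond and a carbon-oxygen single bond becomes a double bond; the members are steps that start from one molecule, all from two public data sets and recomputed here. The sorting looks at the changing bonds and at which of them share an atom, at nothing beyond in the molecule; the members hold up to 9 non-hydrogen atoms. The four-membered ring runs C1, O2, C4, C5. C1 is a methylene carbon between O2 and C5. O2 is the ring oxygen. C4 bears no hydrogen: besides its ring bonds to O2 and C5 it has a double bond to a nitrogen outside the ring, and that nitrogen carries one hydrogen. C5 bears no hydrogen either: it is the spiro carbon, and its other two bonds go to the three-membered ring, which closes through a methylene group and a nitrogen with one hydrogen. Two bonds break, on opposite sides of the four-membered ring: C1-C5 and C4-O2. One molecule becomes two. O2-C1 rises to a double bond, and C1 and O2 leave as formaldehyde, `C=O`. C4-C5 rises to a double bond in the other product, `N=[C:4]=[C:5]1CN1`. C4 now bears two double bonds, one to nitrogen and one to C5, and no further group. C5 now bears that double bond and its two bonds into the three-membered ring. The geometries come from B3LYP-D3(BJ)/def2-SVP; the barriers, electronic energies in the gas phase, count from the minimum at the reactant end of the path. +4.7 kcal/mol: by so much this step's barrier moves from B3LYP-D3(BJ)/def2-SVP, 69.3 kcal/mol, to ωB97M-V/def2-TZVP, 74.0 kcal/mol. For that change the class's median is +3.8 kcal/mol over 99 steps computed alike; eight of ten lie between +1.7 kcal/mol and +5.4 kcal/mol; this step lies inside that span. In eight of ten or more of these steps the class's median, added to the barrier at B3LYP-D3(BJ)/def2-SVP, gave the barrier at ωB97M-V/def2-TZVP to within 2.1 kcal/mol: on a next step of the class computed alike allow for that much. Two distances for this step: 4.7 kcal/mol between its barriers at B3LYP-D3(BJ)/def2-SVP and at ωB97M-V/def2-TZVP as they stand, 0.9 kcal/mol once the median is added (73.1 kcal/mol): the latter is within the allowance. This step is one of the 99 steps counted.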